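How far apart are the two reaction energies quoted for a step like this one, and what margin do I keep on the next step of its kind?

Start with the drawing: `COc1ccc([C:2]#[N+:3][CH2-:8])cc1.N#CC[CH:9]=[CH2:6]>>COc1ccc([C:2]2=[N:3][CH2:8][CH2:6][C@@H:9]2CC#N)cc1`.

The step drawn here, read from left to right, is a 1,3-dipolar cycloaddition of a nitrile ylide to an alkene.

On the left stand two molecules. The nitrile ylide is `[CH2-:8][N+:3]#[C:2]c1ccc(OC)cc1`, and its reacting part is a chain of three atoms: C2, N3 and C8. N3 carries a formal positive charge and C8, a methylene end, carries a formal negative charge. On C2 sits a para-methoxyphenyl group, joined through its ring carbon opposite the methoxy group. The alkene, `[CH2:6]=[CH:9]CC#N`, has two different ends. C6 is a terminal methylene, and C9 bears one hydrogen and a cyanomethyl group.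

The right side holds one molecule, `COc1ccc([C:2]2=[N:3][CH2:8][CH2:6][C@@H:9]2CC#N)cc1`, with a five-membered ring that contains one nitrogen atom and four carbon atoms. Two bonds are new. C2-C9 forms between the aryl-bearing carbon of the ylide and the substituted carbon of the alkene. C8-C6 forms between the two methylene ends. C9-C6 drops to a single bond: the double bond of the alkene is gone. The carbon-nitrogen triple bond of the ylide is drawn as a double bond on the product side, and neither N3 nor C8 carries a formal charge there. C9 is a stereocentre in the product, drawn as one configuration, with the cyanomethyl group on it and a ring neighbour, C2, that bears the aryl group.

Throughout this class two molecules become one; the geometries, the harmonic frequencies and the energies all come from one level, B3LYP-D3(BJ)/def2-SVP in the gas phase; both reaction energies are taken between the separate, relaxed molecules of the two sides, the reactant side's energy being taken off the product side's. A correction of +6.0 kcal/mol leads from this step's reaction energy of -72.2 kcal/mol in electronic energy to -66.2 kcal/mol with zero-point energy. Every vibration keeps some energy even at absolute zero, its zero-point energy; where two molecules join, part of their translation and rotation turns into new vibrations, which add to the product side's zero-point energy. Over all 22,029 computed steps in which two molecules become one, whatever their class, none larger than 28 non-hydrogen atoms, the correction has a median of +4.5 kcal/mol, and four in five lie between +3.4 kcal/mol and +5.6 kcal/mol; without a class to go by, the estimate is the electronic reaction energy plus 4.5 kcal/mol, give or take 1.1 kcal/mol. That margin comes from the classes counted, most of them cycloadditions, and holds less often outside them. The 262 steps counted for this class have their median correction at +6.1 kcal/mol, and four in five of the corrections lie between +5.6 kcal/mol and +6.6 kcal/mol; the step told here stands inside that range. For a further step of the class: add 6.1 kcal/mol to its electronic reaction energy to obtain the one with zero-point energy; margin 0.5 kcal/mol (how far that range reaches from its median); a margin here is on the correction alone, not on the reaction energy's own accuracy. Here the rule by the count of molecules yields -67.7 kcal/mol and the calculation -66.2 kcal/mol: a gap of 1.5 kcal/mol, outside that rule's margin of 1.1 kcal/mol. The class's rule on this step: -72.2 kcal/mol plus 6.1 kcal/mol gives -66.1 kcal/mol, 0.1 kcal/mol from the computed -66.2 kcal/mol, inside the class's margin of 0.5 kcal/mol; on this step the class's rule is the closer of the two.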